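`C/[N:3]=[CH:4]/[CH:8]=[C:6](/[N+](=O)[O-])[CH3:9]>>C[NH:3]/[CH:4]=[CH:8]\[C:6]([N+](=O)[O-])=[CH2:9]`

`C/[N:3]=[CH:4]/[CH:8]=[C:6](/c1ccccc1F)[CH3:9]>>C[NH:3]/[CH:4]=[CH:8]\[C:6](c1ccccc1F)=[CH2:9]`

The pair shown is made of two reactions of a single class: each time, from left to right as drawn, a [1,5] sigmatropic shift of hydrogen from a methyl group, cis to the imine carbon and facing the lone pair of nitrogen, to the nitrogen of a 1-azadiene, giving a dienamine.

The two members differ in one group: the nitro member has a nitro group where the 2-fluorophenyl member has a 2-fluorophenyl group, a benzene ring with fluorine on the ring carbon next to the point of attachment. On the left-hand side of each reaction stands an azadiene: N3, which carries a methyl group, is double-bonded to C4; C4 is singly bonded to C8; C8 is double-bonded to C6; and C6 bears the methyl carbon C9, which holds H9 among its three hydrogens. On the right-hand side stands a dienamine with a methylene end at C9. In both reactions the right-hand side has the new bond H9-N3, and H9-C9 is lost. C9-C6 rises to a double bond, C8-C4 rises to a double bond, C6-C8 drops to a single bond, and C4-N3 drops to a single bond. The changed group stands on C6 on both sides, bonded through its nitrogen in the nitro member and through a ring carbon in the 2-fluorophenyl member. It is therefore attached directly to an atom whose bonds change, and C8 and C9 are the neighbours of that atom.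

Lower means further towards the negative; at 1.0 kcal/mol or less apart, two reaction energies are too close to call; a reaction energy is, for both members, the difference between the reactant and the product, each at its lowest located minimum, left-hand side subtracted from right-hand side; at neither level is a structure relaxed again: reactants and products stand as optimised at B3LYP-D3(BJ)/def2-SVP; gas phase and electronic energy are common to the four reaction energies. The nitro member's reaction energy at M06-2X/def2-TZVP amounts to 5.3 kcal/mol, the 2-fluorophenyl member's to 4.2 kcal/mol, so that the 2-fluorophenyl member lies 1.1 kcal/mol lower. At ωB97M-V/def2-TZVP the nitro member shows a reaction energy of 6.3 kcal/mol, the 2-fluorophenyl member one of 4.7 kcal/mol; the two differ by 1.6 kcal/mol, with the 2-fluorophenyl member the lower. Run the 2-fluorophenyl member's reaction forwards and the nitro member's backwards, on paper: the energy of that exchange is the 2-fluorophenyl member's reaction energy less the nitro member's. The step from M06-2X/def2-TZVP to ωB97M-V/def2-TZVP changes the reaction energy of the nitro member by +1.0 kcal/mol and that of the 2-fluorophenyl member by +0.5 kcal/mol; with its sign, the difference is -1.1 kcal/mol before and -1.6 kcal/mol after the change, 0.5 kcal/mol apart. For this class the count runs over 163 pairs, which draw on 135 reactions: the median sizes are 1.0 kcal/mol for the shift of a reaction energy and 0.3 kcal/mol for the change of a difference; in eight pairs out of ten the change stays at 0.6 kcal/mol or less; ranking is possible at M06-2X/def2-TZVP for 125 pairs: at ωB97M-V/def2-TZVP the ranking comes out the same in 117, opposite in none, too close to call in 8; this pair was itself counted for the class. For one more pair from the class, the difference at M06-2X/def2-TZVP is kept as the estimate at ωB97M-V/def2-TZVP, with 0.6 kcal/mol either way covering eight cases out of ten; the lower member stays the lower in 117 of 125 pairs that can be ranked; one reaction energy alone shifts by 1.0 kcal/mol in the median, at least double the 0.3 kcal/mol of a difference; what is measured is the change of level, not the error of either level. In this pair the difference changes by 0.5 kcal/mol, within the rule's 0.6 kcal/mol; at M06-2X/def2-TZVP as at ωB97M-V/def2-TZVP, the lower reaction energy belongs to the 2-fluorophenyl member.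

How often such an estimate holds was counted on some computed cases of the class; for further cases it may hold less often.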